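In `CC/[N:4]=[CH:5]/[N:3](C)[C:8](C)=O>>CC[N:4](/[CH:5]=[N:3]/C)[C:8](C)=O`, the left-hand molecule carries an ethyl group on N4 and, on N3, a methyl group and the acyl carbon C8. As drawn, from left to right, this step is a 1,3-shift of an acyl group between the two nitrogens of an amidine. C8 bears a methyl group of its own and a carbonyl oxygen. C5, the carbon between the two nitrogens, has one hydrogen, and it is joined to N4 by a double bond and to N3 by a single bond. C8-N4 forms and C8-N3 breaks: C8 passes from N3 to N4. In the same step N3-C5 rises to a double bond and C5-N4 drops to a single bond. In the product, N4 is an amide nitrogen bearing C8, C5 and the ethyl group, and N3 has two neighbours, its methyl group and C5. Barriers are told in electronic energy, at B3LYP-D3(BJ)/def2-SVP; the zero of every barrier is the reactant at its lowest located minimum; nothing was optimised in a solvent model: the gas-phase geometries are kept, and the energy in such a model is computed on them as they are. From the gas phase to a conductor-like polarizable continuum model of acetonitrile this step's barrier goes from 40.8 kcal/mol to 38.7 kcal/mol: the change of medium shifts the barrier by -2.1 kcal/mol. Across the 86 steps counted in this class, the shift of the barrier has -2.1 kcal/mol as its median and -3.8 kcal/mol to -0.8 kcal/mol as the span of eight in ten; this step belongs to those counted and lies within that span. When a further step of the class is taken up, the barrier in the gas phase less 2.1 kcal/mol serves as the estimate of the one in the conductor-like model of acetonitrile, plus or minus 1.7 kcal/mol, the farthest that the span runs from its median; the margin speaks of the shift alone and leaves open whether the continuum model is right; more than half of the median shift is margin here (1.7 kcal/mol of 2.1 kcal/mol): the direction carries to a further step, the size much less so. Put to this step, the rule gives 40.8 kcal/mol less 2.1 kcal/mol, or 38.7 kcal/mol: to the tenth the barrier computed in the conductor-like model of acetonitrile; the barrier in the gas phase, left as it is, lies 2.1 kcal/mol from the value computed in the conductor-like model of acetonitrile.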